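`N[CH:9]1[CH2:5][NH:8][CH:3]1O`

A: Two bonds have to break: C9-C5 is lost, and C3-N8 breaks as well. Nothing new forms between atoms that were unbonded. The starting material is `N[CH:9]1[CH2:5][NH:8][CH:3]1O`, a ring made of C9, C5, N8 and C3, with an amino group on C9 and a hydroxyl group on C3.

B: And what remains of the other two ring bonds?

A: C3-C9 rises to a double bond, which leaves `N/[CH:9]=[CH:3]\O`. C5-N8 rises to a double bond too, which leaves `[NH:8]=[CH2:5]`. One molecule becomes two fragments.

B: What do the reacting atoms look like at the saddle point?

A: There they form a ring of four atoms. The saddle point and the minima on both sides of it were optimised at B3LYP-D3(BJ)/def2-SVP. Every other level is a single point on those structures.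

B: Then the open questions are plain. How high is the barrier at the level that found the geometries? What do the other two levels give for it? What does the splitting cost between the two ends of the path? State your convention before any energy.

A: Throughout, energies are given in electronic energy at B3LYP-D3(BJ)/def2-SVP in the gas phase, unless something else is named, and a barrier is counted from the minimum at the reactant end of the path.

B: Start with the barrier.

A: For this cleavage, the barrier in electronic energy above the minimum at the reactant end of the path in the gas phase, always with the saddle point and the minima on both sides as optimised at B3LYP-D3(BJ)/def2-SVP, comes to 75.5 kcal/mol at B3LYP-D3(BJ)/def2-SVP, 77.1 kcal/mol at M06-2X/def2-TZVP and 77.6 kcal/mol at ωB97M-V/def2-TZVP.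

B: Now the reaction energies, in the same order of levels.

A: At the geometry's own level the calculation finds a reaction energy of 5.0 kcal/mol in electronic energy between the minima at the two ends of the path at B3LYP-D3(BJ)/def2-SVP in the gas phase. The next level yields a reaction energy of 9.2 kcal/mol in electronic energy between the minima at the two ends of the path at M06-2X/def2-TZVP//B3LYP-D3(BJ)/def2-SVP in the gas phase. The third one has a reaction energy of 10.2 kcal/mol in electronic energy between the minima at the two ends of the path at ωB97M-V/def2-TZVP//B3LYP-D3(BJ)/def2-SVP in the gas phase.

B: Back to the barrier, then. How does each single-point level stand against the level of the geometries?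

A: Taking them one by one, set against B3LYP-D3(BJ)/def2-SVP, M06-2X/def2-TZVP//B3LYP-D3(BJ)/def2-SVP raises the barrier, counted from the minimum at the reactant end of the path, by 1.6 kcal/mol, both in electronic energy in the gas phase.

B: And the other?

A: For that one, set against B3LYP-D3(BJ)/def2-SVP, ωB97M-V/def2-TZVP//B3LYP-D3(BJ)/def2-SVP raises the barrier, counted from the minimum at the reactant end of the path, by 2.1 kcal/mol, both in electronic energy in the gas phase.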